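`C/[N:5]=[CH:8]/[N-:7][N+:1]#[C:4]c1ccccc1Cl`

Which bonds have to be made and broken here: is C4-N5 the whole of it, or does more change around it? The step as drawn is `C/[N:5]=[CH:8]/[N-:7][N+:1]#[C:4]c1ccccc1Cl>>C[n:5]1[cH:8][n:7][n:1][c:4]1-c1ccccc1Cl`. Read from the left, the chain runs from the methyl-bearing N5 through C8 and N7 to N1 and C4, and C4 carries the chlorophenyl ring. N7 bears a formal negative charge and N1 a formal positive one; on the right, both charges are gone. C4-N5 is the one new bond, and nothing is drawn as breaking. Around that closure, C8-N5 drops to a single bond, N7-C8 gains double-bond character, and C4-N1 starts out drawn as a triple bond and drops to a double bond. The product holds a five-membered ring of three nitrogens and two carbons. The step drawn here, read from left to right, is a ring closure of an N-imidoyl nitrile imine to a 4H-1,2,4-triazole.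

A sceptic now has to pin down what "the barrier" refers to. How high does the saddle point stand above the reactant? Does that height hold when other methods are applied to identical structures? Does a surrounding continuum move it? And where does the step end?

What follows is electronic energy at ωB97M-V/def2-TZVP on geometries from B3LYP-D3(BJ)/def2-SVP in the gas phase, with each barrier counted from the reactant at its lowest located minimum, wherever nothing else is named. For the height itself, the calculation finds a 5.4 kcal/mol barrier in electronic energy above the reactant at its lowest located minimum at ωB97M-V/def2-TZVP//B3LYP-D3(BJ)/def2-SVP in the gas phase.

One method supplies one value, so what do several supply? Keeping the structures of the saddle point and of the minima on both sides as B3LYP-D3(BJ)/def2-SVP gave them, the barrier in electronic energy above the reactant at its lowest located minimum in the gas phase is 6.7 kcal/mol at B3LYP-D3(BJ)/def2-SVP, 6.8 kcal/mol at M06-2X/6-31G(d), 6.1 kcal/mol at ωB97X-D/6-311+G(d,p), 6.7 kcal/mol at ωB97X-D/def2-TZVP and 5.4 kcal/mol at ωB97M-V/def2-TZVP. Each of these values still has to be set against the method that produced the geometries, so the comparisons come one at a time. The first concerns the smallest basis among them: going from B3LYP-D3(BJ)/def2-SVP to M06-2X/6-31G(d)//B3LYP-D3(BJ)/def2-SVP, in electronic energy in the gas phase, moves the barrier, counted from the reactant at its lowest located minimum, by 0.1 kcal/mol: the two values count as about the same. A second comparison keeps the same structures: going from B3LYP-D3(BJ)/def2-SVP to ωB97X-D/6-311+G(d,p)//B3LYP-D3(BJ)/def2-SVP, in electronic energy in the gas phase, moves the barrier, counted from the reactant at its lowest located minimum, by 0.6 kcal/mol: the two values count as about the same. The third does likewise, and going from B3LYP-D3(BJ)/def2-SVP to ωB97X-D/def2-TZVP//B3LYP-D3(BJ)/def2-SVP, in electronic energy in the gas phase, moves the barrier, counted from the reactant at its lowest located minimum, by 0.0 kcal/mol: the two values count as about the same.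

The medium is the remaining question, and two continuum solvents can answer it, each through two models. For the first solvent, the opening comparison runs like this: at B3LYP-D3(BJ)/def2-SVP, in electronic energy, a conductor-like polarizable continuum model of acetonitrile in place of the gas phase moves the barrier, counted from the reactant at its lowest located minimum, by 0.1 kcal/mol: the two values count as about the same. Exchanging the model for that same solvent is the next test, and at B3LYP-D3(BJ)/def2-SVP, in electronic energy, the SMD (solvation model based on density) continuum model of acetonitrile in place of the gas phase moves the barrier, counted from the reactant at its lowest located minimum, by 0.0 kcal/mol: the two values count as about the same. The second solvent goes through the same pair of models: at B3LYP-D3(BJ)/def2-SVP, in electronic energy, a conductor-like polarizable continuum model of toluene in place of the gas phase moves the barrier, counted from the reactant at its lowest located minimum, by 0.0 kcal/mol: the two values count as about the same. Its other model completes the comparison, and at B3LYP-D3(BJ)/def2-SVP, in electronic energy, the SMD (solvation model based on density) continuum model of toluene in place of the gas phase moves the barrier, counted from the reactant at its lowest located minimum, by 0.2 kcal/mol: the two values count as about the same.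

That leaves the destination of the step, the closed ring. The step shows a reaction energy that comes to -48.8 kcal/mol in electronic energy between the minima at the two ends of the path at B3LYP-D3(BJ)/def2-SVP in the gas phase. The ring closure has a reaction energy that comes to -58.8 kcal/mol in electronic energy between the minima at the two ends of the path at ωB97M-V/def2-TZVP//B3LYP-D3(BJ)/def2-SVP in the gas phase.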